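Question: how high is the free-energy barrier for the rearrangement of `NC(=[C:1]=[NH2+:3])[N:2]([O-:4])[NH:8]O` to `N/C(N=O)=C(\N)NO`, and what does it come to in time?

Two bonds carry the change. N8-C1 forms and N8-N2 breaks. In the labelled reactant `NC(=[C:1]=[NH2+:3])[N:2]([O-:4])[NH:8]O`, N8 bears a hydroxyl group and is bonded to N2, which also bears O4 with its formal negative charge. C1 is doubly bonded to N3, which holds the formal positive charge. In the product `N/C(=[C:1](/[NH:8]O)[NH2:3])[N:2]=[O:4]`, N8 is bonded to C1. The drawn structures also show that C1-N3 drops to a single bond and that N2-O4 rises to a double bond. At the transition state the reacting atoms form a ring of four atoms.

How high is the climb to that ring, and how long does a molecule wait for it? For the energies, the level is ωB97M-V/def2-TZVP//B3LYP-D3(BJ)/def2-SVP in the gas phase and the energies are given in free energy (low modes after Grimme, 1 M), unless something else is named; a barrier is counted from the minimum at the reactant end of the path. The calculation finds a barrier in free energy (low modes after Grimme, 1 M) above the minimum at the reactant end of the path at ωB97M-V/def2-TZVP//B3LYP-D3(BJ)/def2-SVP in the gas phase that comes to 23.1 kcal/mol.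

A rate constant here is what transition state theory gives for such a barrier at one temperature, for the gas phase. A half-life is the time after which half of the starting molecules are left at that rate constant. For this rearrangement the theory returns an Eyring rate constant of 7.2 x 10^-5 s-1 at 298.15 K (25 °C), from the free energy (low modes after Grimme, 1 M) barrier carried to that temperature. That rate constant yields a half-life of 2.7 h at 298.15 K (25 °C), from the free energy (low modes after Grimme, 1 M) barrier carried to that temperature. Such a time is a matter of hours, within a working day.

One caution belongs to both numbers.

None of these times is sharper than the barrier behind it, and a barrier at this level may be off by 3 to 5 kcal/mol, which at room temperature is a factor of about 160 to 4,600 in rate.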